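What could the forecaster see? Structures, and the bonds that change. It saw no energy, no length and no charge of the calculation. I begin at the same place, and I go one step at a time. The step as drawn is `C[N+:7](=[CH2:5])[CH2-:1].FC(F)(F)[C:2]1=[CH:4]CCC1>>C[N:7]1[CH2:5][C@:2]2(C(F)(F)F)CCC[C@@H:4]2[CH2:1]1`. As drawn, from left to right, this step is a 1,3-dipolar cycloaddition of an azomethine ylide to an alkene. The ring that holds the reacting double bond sits under the dipole's middle atom, and the group on that ring's reacting carbon points away from that atom. Partner A is `[CH2:5]=[N+:7]([CH2-:1])C`, which bears C1, C5 and N7, and partner B is `FC(F)(F)[C:2]1=[CH:4]CCC1`, which bears C2 and C4.

I read the drawing before anything else. N7 carries a methyl group and joins C1 and C5. N7 bears the formal positive charge and C1 the formal negative charge. C5 is double-bonded to N7. C2 and C4 are the two ends of the ring double bond. C2 bears the trifluoromethyl group, and C4 bears a hydrogen. Two bonds form: C5-C2 and C1-C4. C2-C4 drops to a single bond, and so does C5-N7. In the product, C1, N7, C5, C2 and C4 make a five-membered ring on the carbocycle. That much is fixed by the drawing.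

Now I follow the forecaster's line. It reasoned that a bare methyl on nitrogen left the ylide high-lying and very reactive. It judged the alkene electron-poor from the trifluoromethyl group at C2. The forecaster concluded that the filled ylide orbital would meet the empty alkene orbital. It expected a low barrier. It thought the trisubstituted carbon C2 would add some cost. The forecaster expected C1 to reach for C4 because bonding there would place negative character on C2, where the trifluoromethyl group would stabilize it. C5-C2 was thought to lag because C2 would become quaternary. The forecaster expected C1-C4 to be noticeably shorter than C5-C2 at the transition state. It expected an early transition state from the low barrier and the strongly exothermic ring closure.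

I turn to the calculation, and I settle the height of the step before the geometry. Unless something else is named, an energy here is an electronic energy at ωB97M-V/def2-TZVP on geometries from B3LYP-D3(BJ)/def2-SVP in the gas phase and a barrier is counted from the separated molecules. The calculation gives the saddle point a 2.7 kcal/mol barrier above the complex of the two partners, in electronic energy at ωB97M-V/def2-TZVP//B3LYP-D3(BJ)/def2-SVP in the gas phase. The same saddle point has a -2.4 kcal/mol barrier above the separated molecules, in electronic energy at ωB97M-V/def2-TZVP//B3LYP-D3(BJ)/def2-SVP in the gas phase. The blind forecast of 9.0 kcal/mol for the barrier in electronic energy above the separated molecules at ωB97M-V/def2-TZVP//B3LYP-D3(BJ)/def2-SVP in the gas phase turned out 11.4 kcal/mol too high. Counted from the separated molecules this barrier is negative: the two first bind to a complex 5.1 kcal/mol below them, and the saddle point still lies below where they started. Across the whole step the calculation finds a -78.5 kcal/mol reaction energy between the separate, relaxed molecules of the two sides, in electronic energy at ωB97M-V/def2-TZVP//B3LYP-D3(BJ)/def2-SVP in the gas phase.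

How is the cost of reaching the saddle point shared? The electronic distortion energy of partner B at B3LYP-D3(BJ)/def2-SVP in the gas phase, 5.5 kcal/mol, is larger than that of partner A, 3.6 kcal/mol. Against that distortion stands an electronic interaction energy of -15.5 kcal/mol between the two distorted partners at the transition state at B3LYP-D3(BJ)/def2-SVP in the gas phase. Which orbitals face each other? I take the filled orbital of one partner and the empty orbital of the other. The gap from the HOMO of partner A to the LUMO of partner B at B3LYP-D3(BJ)/def2-SVP, 3.8 eV, is smaller than the gap from the HOMO of partner B to the LUMO of partner A at B3LYP-D3(BJ)/def2-SVP, 7.3 eV.

Now the geometry, one new bond at a time. The optimised structure has C5-C2 at 2.63 Å at the transition state. The forecast of 2.55 Å for C5-C2 turned out 0.08 Å too short, which counts as a hit. For the remaining new bond I read C1-C4 at 2.50 Å. The forecast of 2.20 Å for C1-C4 turned out 0.30 Å too short. The product holds C5-C2 at 1.57 Å at the product end of the path and C1-C4 at 1.54 Å.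

How far have the bonds come at the saddle point? By bond order is meant the Wiberg bond order in the IAO basis, by charge the IAO charge, at B3LYP-D3(BJ)/def2-SVP. The old framework shows C5-N7 with a bond order of 1.37 at the transition state and C2-C4 with a bond order of 1.62. The new bonds show C5-C2 with a bond order of 0.18 and C1-C4 with a bond order of 0.23. Partner A has given up 0.16 e of charge at the transition state, and partner B has taken up 0.16 e of charge at the transition state. C5-C2 stands at 15% of its change in bond order at the transition state, and C1-C4 stands at 18% of its change in bond order. On average the two forming bonds stand at 17% of their change in bond order. The blind forecast that the transition state would be early holds: the saddle point is early.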